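A carbonyl carbon carrying an azide chain stands on an aromatic ring carbon in the reaction as drawn: `O=[N+]([O-])c1ccc(-c2ccc[c:9]([C:7](=O)[N:6]=[N+:1]=[N-:8])c2)cc1>>[N:8]#[N:1].O=[N+]([O-])c1ccc(-c2ccc[c:9]([N:6]=[C:7]=O)c2)cc1`.

As drawn, from left to right, this step is a Curtius rearrangement.

What sits on the reacting atoms? C7 is the carbonyl carbon, and it carries a double-bonded oxygen, the ring carbon C9 and the nitrogen N6. N6 is the inner nitrogen of the azide group, drawn with a single bond to C7 and a double bond to N1. N1 bears the formal positive charge, and N8, at the end of the chain, bears the formal negative charge. The reactant `[N-]=[N+]=NC(=O)c1cccc(-c2ccc([N+](=O)[O-])cc2)c1` is an acyl azide.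

What else does the molecule carry? C9 belongs to a benzene ring and bears the acyl azide group in place of a hydrogen. A second benzene ring is attached to the first at the position meta to C9, with one ring carbon between the two substituted positions. This second ring has a nitro group para to the bond that joins the rings. The nitro group, the bond between the rings and the second ring are drawn unchanged on both sides.

Which bonds break? Two do: C9-C7 and N6-N1. The loss of N6-N1 separates N1 and N8 from the rest of the chain, and N1-N8 rises to a triple bond. This pair of atoms is dinitrogen, `N#N`.

Which bond forms, and what does the aromatic product look like? One new bond forms, C9-N6, so the ring carbon C9 exchanges C7 for N6 as its partner. C7-N6 rises to a double bond. The product `O=[C:7]=[N:6][c:9]1cccc(-c2ccc([N+](=O)[O-])cc2)c1` is an isocyanate: the ring carbon C9 now bears N6, and C7 bears two double bonds, one to N6 and one to its oxygen.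

Both barriers count from the reactant at its lowest located minimum, at B3LYP-D3(BJ)/def2-SVP, with geometries and harmonic frequencies of that level, as an ideal gas at 298.15 K and 1 atm; in this class one molecule passes through the saddle point. The Gibbs free energy of activation is the electronic barrier plus the changes in zero-point energy and thermal enthalpy, plus the entropy term, which is minus the temperature times the change in entropy. This reaction's barrier: 41.1 kcal/mol in electronic energy, 36.5 kcal/mol in free energy; the correction is -4.6 kcal/mol. One molecule keeps its translation and nearly all its rotation: the entropy term alone comes to -1.9 kcal/mol. 220 reactions of the class are counted: their median correction is -3.6 kcal/mol, and four of five run from -4.9 kcal/mol to -3.1 kcal/mol; here it lies inside that range. Among these reactions a correction of -3.6 kcal/mol brought the electronic barrier to the one in free energy, within a margin of 1.3 kcal/mol, in at least four cases in five. Here: 41.1 kcal/mol less 3.6 kcal/mol leaves 37.5 kcal/mol, against 36.5 kcal/mol computed: 1.0 kcal/mol apart, inside the margin. With the geometries unchanged, a better level, ωB97M-V/def2-TZVP, gives this step an electronic barrier of 31.8 kcal/mol.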